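Which bonds are made and broken in the step `Brc1ccc([C@@H:1]2[CH2:6][C@H:2]3[CH:10]=[CH:4][C@@H:8]2[CH:9]=[CH:11]3)cc1>>Brc1ccc([CH:1]=[CH2:6])cc1.[cH:2]1[cH:10][cH:4][cH:8][cH:9][cH:11]1`, and what sits at its reacting atoms? As drawn, from left to right, this step is a retro-Diels-Alder loss of an alkene from a bicyclooctadiene to an arene. C2-C6 and C8-C1 break. C1-C6 rises to a double bond. The reactant, `Brc1ccc([C@@H:1]2[CH2:6][C@H:2]3[CH:10]=[CH:4][C@@H:8]2[CH:9]=[CH:11]3)cc1`, has two bridgehead carbons, C2 and C8, each bearing one hydrogen, and three two-carbon bridges link them. One bridge is C10 and C4, joined by a double bond, with C10 attached to C2 and C4 attached to C8. Another is C11 and C9, also joined by a double bond, with C11 attached to C2 and C9 attached to C8. The remaining bridge is C6 and C1, joined by a single bond, with C6 attached to C2 and C1 attached to C8. C6 is a methylene carbon with two hydrogens. C1 carries one hydrogen and a para-bromophenyl group, the one substituent on the bicyclic frame. The bridge of C6 and C1 becomes para-bromostyrene, `[CH2:6]=[CH:1]c1ccc(Br)cc1`, in which C1 bears the aryl ring and C6 is the methylene end of the vinyl group. The six carbons C2, C10, C4, C8, C9 and C11 form benzene, `[cH:2]1[cH:10][cH:4][cH:8][cH:9][cH:11]1`, each with one hydrogen. C2-C10, C2-C11, C4-C8 and C8-C9, drawn single in the reactant, gain double-bond character. C10-C4 and C9-C11, drawn double in the reactant, are bonds of the benzene ring in the product. The geometries are those optimised in the gas phase, and a solvent model enters by single-point energies on them; one level serves throughout, B3LYP-D3(BJ)/def2-SVP, and the energies are electronic; every barrier is taken from the reactant at its lowest located minimum. This step has a barrier of 23.3 kcal/mol in the gas phase and one of 22.9 kcal/mol in a conductor-like polarizable continuum model of toluene; the shift with the change of medium is -0.4 kcal/mol. Across the 158 steps counted in this class, the shift of the barrier has -0.4 kcal/mol as its median and -0.6 kcal/mol to -0.1 kcal/mol as the span of eight in ten; this step belongs to those counted and lies within that span. As for a further step of this class, take 0.4 kcal/mol off its barrier in the gas phase to estimate the one in the conductor-like model of toluene; the margin that goes with the estimate is 0.3 kcal/mol (so far does the span reach from its median); the margin is as wide as the shift scatters in the class and says nothing of a model's accuracy; with 0.3 kcal/mol of margin on 0.4 kcal/mol, eight cases of ten share the sign of the shift, while its size runs from -0.6 kcal/mol to -0.1 kcal/mol. Put to this step, the rule gives 23.3 kcal/mol less 0.4 kcal/mol, or 22.9 kcal/mol: to the tenth the barrier computed in the conductor-like model of toluene; without the 0.4 kcal/mol of the rule the gap is 0.4 kcal/mol. B3LYP-D3(BJ)/def2-SVP puts this step's gas-phase barrier too low: on the same geometries ωB97M-V/def2-TZVP gives 31.7 kcal/mol.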